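In `c1(O)c(ccc(c1)/C=C/C(O[CH:1][C@](C(=O)O)(O)Cc1ccc(cc1)O)=O)O.N#C[CH:4]=[CH2:2]>>C(=C\c1ccc(O)c(O)c1)/C(O[C@@H:1]([C@](O)(Cc1ccc(O)cc1)C(O)=O)[CH2:2][CH:4]C#N)=O`, C1 of the substrate is a carbon radical with one hydrogen, and it carries the ester oxygen of an unsaturated acyl chain that ends in a dihydroxyphenyl ring. The carbon next to C1 bears a hydroxyl group, a carboxylic acid group and a hydroxybenzyl group. In the acrylonitrile, C2 is the methylene end of the alkene and C4 carries the cyano group. In kind, the step is an attack of a carbon radical on an alkene that bears an acceptor group. Between the drawn sides C1-C2 forms and C2-C4 becomes a single bond; no bond breaks as drawn. In the product C4 is the radical carbon, and it keeps the cyano group. How close do C1 and C2 stand at the transition state, and how far has C2-C4 stretched there? The transition state has C1-C2 of length 2.27 Å at the transition state and a C2-C4 distance of 1.36 Å in the transition structure. The reactant side of the alkene bond shows C2-C4 at 1.33 Å at the reactant end, and the product side shows C2-C4 of length 1.49 Å at the product end of the path. The new bond in the product has C1-C2 at 1.54 Å in the path's last minimum. What is the barrier, and where does the step finish? Behind both geometries and energies stands OrbMol v2 (a neural network potential). Here, energies are gas-phase electronic energy, measured from the partners' complex. The climb to the transition state comes out as a barrier of 4.1 kcal/mol. For the step as a whole the computation yields a -27.4 kcal/mol reaction energy, from one end of the path to the other. The start is one located arrangement of the partners, in one conformer, which need not be the lowest. The potential mimics ωB97M-V in def2-TZVPD.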